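`O=[C:4]=[C:2](F)F.C[C:6]#[C:1]C1OCCO1`

Two bonds have to be made, C2-C6 and C4-C1, in this step: `O=[C:4]=[C:2](F)F.C[C:6]#[C:1]C1OCCO1>>C[C:6]1=[C:1](C2OCCO2)[C:4](=O)[C:2]1(F)F`. I take the left side apart. One molecule has C4 joined to the oxygen and doubly bonded to C2. C2 bears both fluorines. The other molecule has C1 triply bonded to C6. C6 bears a methyl group. C1 bears a five-membered ring with two oxygens in it. Each new bond joins a carbon of one molecule to a carbon of the other: C4 meets C1, and C2 meets C6.

Now the right side. C4 keeps its oxygen, C2 keeps its fluorines, and C1 and C6 are joined by a double bond. The ring runs C1, C4, C2, C6 and back to C1. The drawn product holds a four-membered ring. C2-C4 drops to a single bond. C1-C6 goes from triple to double as drawn. As drawn, from left to right, this step is a [2+2] cycloaddition of a ketene with an alkyne to a cyclobutenone.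

That fixes what the atoms have to do. What the drawing leaves open is the path. I will follow it from the reactant end, and I settle the conventions now. Energies are given in electronic energy at B3LYP-D3(BJ)/def2-SVP in the gas phase and a barrier is counted from the complex of the two partners, unless something else is named. The bond orders are of Wiberg's kind, in the IAO basis and the charges are IAO charges.

I start with the two distances, C2-C6 and C4-C1. The point at 1% of the stretch of the path in which the bonds change has an electronic energy at B3LYP-D3(BJ)/def2-SVP in the gas phase of 5.2 kcal/mol above the complex of the two partners, with 3.00 Å for C2-C6 (bond order 0.01), 2.39 Å for C4-C1 (0.10). I note those values and move on.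

Where does the transition state lie? 14% of the stretch of the path in which the bonds change lies before the transition state. Judged by how far the bond changes have come at the transition state, 19% on average (under 40% early, over 60% late), the transition state is early; the per cent of the stretch says where it lies on the way, which is another measure.

How high is that saddle point? The calculation finds a barrier that comes to 7.6 kcal/mol in electronic energy above the complex of the two partners at B3LYP-D3(BJ)/def2-SVP in the gas phase. Right beside it stands a barrier that comes to 9.5 kcal/mol in electronic energy above the complex of the two partners at ωB97M-V/def2-TZVP//B3LYP-D3(BJ)/def2-SVP in the gas phase.

Now the two new bonds, one against the other. Which of them has come further at the transition state? At the transition state, C2-C6 is less advanced than C4-C1. And do they change together or one after the other? Along the path C2-C6 lags behind C4-C1. I want a place on the path for each bond. C4-C1 has made half of its change by 19% of the stretch of the path in which the bonds change. C2-C6 has made half of its change by 68% of that stretch. I write down the shape of the profile as well. The path runs in two stages through a single transition state, with no minimum between them.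

C2 and C6 are the atoms that close the ring. I read both distances again, C2-C6 and C4-C1. The point at 76% of the stretch of the path in which the bonds change has an electronic energy at B3LYP-D3(BJ)/def2-SVP in the gas phase of 9.0 kcal/mol below the complex of the two partners, with 2.12 Å for C2-C6 (bond order 0.59), 1.51 Å for C4-C1 (0.91). The path goes on beyond the point at 76% of that stretch: the energy there is still 58.5 kcal/mol above the minimum at the product end of the path. The step has a -67.5 kcal/mol reaction energy in electronic energy between the minima at the two ends of the path at B3LYP-D3(BJ)/def2-SVP in the gas phase.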